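`CCC(=O)/[CH:3]=[CH:1]\[O:8][CH2:4][C:6]#[CH:9]`

Begin with the ring of six reacting atoms at the saddle point of this step: C3, C1, O8, C4, C6 and C9, in that order, with C9 leading back to C3. Here is the reaction as drawn: `CCC(=O)/[CH:3]=[CH:1]\[O:8][CH2:4][C:6]#[CH:9]>>CCC(=O)[C@@H:3]([CH:9]=[C:6]=[CH2:4])[CH:1]=[O:8]`. The step drawn here, read from left to right, is a propargyl Claisen-type [3,3]-sigmatropic rearrangement to an allene.

What do you have on the left? An open chain, and you can walk along it atom by atom. An ethyl ketone has its carbonyl carbon joined to C3. C3 is double-bonded to C1, and C1 is single-bonded to O8, so O8 is the oxygen of an enol ether. O8 is joined to the methylene carbon C4, and C4 to C6, which is triply bonded to the terminal carbon C9.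

Which bonds are made and broken? One bond forms, C3-C9, and one breaks, O8-C4. And the bonds between them? C3-C1 drops to a single bond. C1-O8 rises to a double bond. C4-C6 rises to a double bond. C6-C9 goes from a triple bond to a double bond.

What do you get on the right? C1 and O8 now make an aldehyde group. C9, C6 and C4 make the allene, with C4 as its methylene end and C9 as the carbon joined to C3. C3 is now a saturated carbon holding four different groups: a hydrogen, the aldehyde group, the carbonyl group of the ethyl ketone and the allene. It is a stereocentre, drawn with one configuration.

What does this step bear at the reacting atoms? Go round the ring. C3 bears the ketone carbonyl group and one hydrogen. C1 bears one hydrogen. C4 bears two hydrogens. C6 bears none, and C9 bears one hydrogen, as the end of a terminal alkyne. The ethyl group stands on the carbonyl carbon next to C3. At the saddle point this carbonyl group is s-trans: its oxygen is on the side of its bond to C3 away from the double bond C3-C1.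

How far a bond has come means the share that it has made of its change in Wiberg bond order between the path's two ends; energies are electronic, at B3LYP-D3(BJ)/def2-SVP, in the gas phase, counted from the minimum at the reactant end of the path. 27.5 kcal/mol up to the saddle point, -19.4 kcal/mol from end to end of the path. The saddle point in numbers: C3-C9 2.25 Å (bond order 0.29) and O8-C4 1.83 Å (bond order 0.49). On the mean the two forming and breaking bonds have come 38% of their way at the saddle point; the 206 steps of its class computed alike show a median of 39%, eight of ten between 35% and 40%: this step lies inside that span. Of these steps the half with a reaction energy of -23.6 kcal/mol or under has its saddle points at a median of 38%, the other half at 40%: in this class the bonds have come less far at the saddle points of the more downhill steps; this step is of the less downhill half. Three classes, computed alike and ordered by their median reaction energies, each with that median and, behind it, the median of how far the bonds have come at its saddle points: 207 steps of the kind a 1,3-dipolar cycloaddition of a nitrile ylide to an alkyne: -86.8 kcal/mol, 19%; this step's own class, 206 steps: -23.6 kcal/mol, 39%; 328 steps of the kind a loss of dinitrogen from a 2,5-disubstituted tetrazole to a nitrile imine: +20.2 kcal/mol, 68%. Eight of ten or more of the steps of this step's class keep within 4 points of its median; allow for as much on a next step of the class; less far the more downhill that next step is.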